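Hydrogen is the one substituent at the carbon end of the nitrile oxide, and a dimethylamide group stands next to the carbon of the cyano group: `[CH:8]#[N+:2][O-:1].CN(C)C(=O)[C:6]#[N:5]>>CN(C)C(=O)[c:6]1[o:1][n:2][cH:8][n:5]1`. As drawn, from left to right, this step is a 1,3-dipolar cycloaddition of a nitrile oxide to a nitrile. In `[CH:8]#[N+:2][O-:1]`, the three reacting atoms form an open chain. C8 bears the hydrogen and is joined to N2 by a triple bond, while N2 is joined to O1 by a single bond. N2 carries a formal positive charge and O1 a formal negative charge. In `CN(C)C(=O)[C:6]#[N:5]`, C6 and N5 make up the cyano group, joined by a triple bond. N5 is a terminal atom and bears a lone end of the molecule, while C6 is bonded to the carbonyl carbon of the dimethylamide group. That carbonyl carbon also holds its oxygen and the amide nitrogen, which carries two methyl groups; these atoms stand outside the labelled set. Two bonds form between the partners. The new bond C8-N5 joins the hydrogen-bearing carbon to the terminal nitrogen, and the new bond O1-C6 joins the negatively charged oxygen to the carbon that carries the amide. At the saddle point, the reacting atoms form a ring of five atoms. C8-N2 and N5-C6, each drawn triple in its reactant, are ring bonds in the product. Every atom of both reactants appears in `CN(C)C(=O)[c:6]1[o:1][n:2][cH:8][n:5]1`, a neutral five-membered ring with three heteroatoms, in which O1 is bonded to N2 and C6, C8 keeps its hydrogen, and C6 bears the dimethylamide group. Geometries from B3LYP-D3(BJ)/def2-SVP; on them electronic energies in the gas phase, barriers from the separated molecules. 14.8 kcal/mol at B3LYP/def2-SVP, 10.3 kcal/mol at B3LYP-D3(BJ)/def2-SVP: this step's barrier moves by -4.5 kcal/mol between the two. That move has a median of -4.9 kcal/mol in its class (63 steps computed alike) and runs from -5.7 kcal/mol to -4.2 kcal/mol in eight of ten: this step lies inside that span. In eight of ten or more of these steps the class's median, added to the barrier at B3LYP/def2-SVP, gave the barrier at B3LYP-D3(BJ)/def2-SVP to within 0.8 kcal/mol: on a next step of the class computed alike allow for that much. For this step too the sum came within the allowance: 9.9 kcal/mol, 0.4 kcal/mol from its barrier at B3LYP-D3(BJ)/def2-SVP; taken as it is, the barrier at B3LYP/def2-SVP misses that at B3LYP-D3(BJ)/def2-SVP by 4.5 kcal/mol; this step is itself among the 63 steps counted.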